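Take the reaction as drawn, `C[C:6](=[O:7])/[CH:9]=[C:4](/Oc1ccccc1)[CH3:3]>>C/[C:6]([OH:7])=[CH:9]/[C:4](Oc1ccccc1)=[CH2:3]`, and look at what sits on the reacting atoms. C3 is a methyl carbon on C4, and H3 is one of its three hydrogens. C4 also bears a phenoxy group. O7 is the carbonyl oxygen on C6, and C6 bears a methyl group of its own. What links these two ends? C9, a carbon with a single hydrogen, bonded to both C4 and C6. The step drawn here, read from left to right, is a [1,5] sigmatropic shift of hydrogen from a methyl group, cis to the carbonyl group, to the oxygen of an enone or enal, giving a dienol.

What do you have on the left, then? An enone, with the phenoxy group and the methyl carbon C3 on its alkene carbon C4. Which bonds change? The H3-C3 bond breaks and the H3-O7 bond forms. Along the chain, C4-C9 drops to a single bond, C6-O7 drops to a single bond, C3-C4 rises to a double bond and C9-C6 rises to a double bond. What is new in the product? O7 now bears the former H3 as a hydroxyl group on C6, and C3 is a methylene end.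

Gas phase, electronic energies, barriers from the reactant at its lowest located minimum; the geometries come from B3LYP-D3(BJ)/def2-SVP. The barrier of this step: 27.5 kcal/mol at B3LYP/def2-SVP; 26.9 kcal/mol at B3LYP-D3(BJ)/def2-SVP; the move, -0.6 kcal/mol. Computed alike, 225 steps of its class show a median move of -0.3 kcal/mol; the middle eight tenths reach from -0.6 kcal/mol to +0.2 kcal/mol: this step lies at the lower edge of that span. Little comes from the class's median move, -0.3 kcal/mol, so look to the allowance; on a next step computed alike the B3LYP/def2-SVP barrier and the class's median together estimate the barrier that B3LYP-D3(BJ)/def2-SVP would give, allowance 0.5 kcal/mol: eight of ten or more of the counted steps lay inside. By themselves this step's two barriers differ by 0.6 kcal/mol; the sum comes to 27.2 kcal/mol with the median, 0.3 kcal/mol away: within the allowance. This step is one of the 225 steps counted.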